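`C=[CH:2]C.C[C:8](=O)[O:3]O`

Four atoms form the ring at the saddle point of this step: C2, H2, O3 and C8. C2 is the alkene carbon of `C=[CH:2]C` that bears H2 and the methyl group, and C8 is the carbonyl carbon of `C[C:8](=O)[O:3]O`, bonded to O3 of the peroxide link. C2-H2 breaks and C8-O3 breaks; C8-C2 forms and O3-H2 forms. In this exchange the hydrogen passes from carbon to oxygen, and the unit made of C8, its methyl group and its carbonyl oxygen passes from oxygen to carbon. The double bond of the alkene stays in place in the ketone `C=C(C)C(C)=O`, and O3 ends up in `OO`, still bonded to its neighbouring oxygen. The saddle point and the minima on both sides were optimised at B3LYP-D3(BJ)/def2-SVP; each other level named below is a single point on those structures. How high does this saddle point stand above the separated molecules, how far does that number differ from level to level, and what does each level give for the reaction energy?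

What follows is electronic energy at B3LYP-D3(BJ)/def2-SVP in the gas phase wherever nothing else is named, with each barrier counted from the separated molecules. The geometry's own level supplies the reference, a barrier in electronic energy above the separated molecules at B3LYP-D3(BJ)/def2-SVP in the gas phase that comes to 66.9 kcal/mol. The first single point gives a barrier in electronic energy above the separated molecules at B3LYP/def2-SVP//B3LYP-D3(BJ)/def2-SVP in the gas phase that comes to 72.8 kcal/mol. Next stands a barrier in electronic energy above the separated molecules at M06-2X/def2-TZVP//B3LYP-D3(BJ)/def2-SVP in the gas phase that comes to 75.5 kcal/mol. The third single point arrives at a barrier in electronic energy above the separated molecules at ωB97M-V/def2-TZVP//B3LYP-D3(BJ)/def2-SVP in the gas phase that comes to 74.4 kcal/mol.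

Now the two sides of the step. The reference here is a reaction energy in electronic energy between the separate, relaxed molecules of the two sides at B3LYP-D3(BJ)/def2-SVP in the gas phase that comes to 13.8 kcal/mol. The first single point yields a reaction energy in electronic energy between the separate, relaxed molecules of the two sides at B3LYP/def2-SVP//B3LYP-D3(BJ)/def2-SVP in the gas phase that comes to 15.9 kcal/mol. Next stands a reaction energy in electronic energy between the separate, relaxed molecules of the two sides at M06-2X/def2-TZVP//B3LYP-D3(BJ)/def2-SVP in the gas phase that comes to 11.9 kcal/mol. The third single point arrives at a reaction energy in electronic energy between the separate, relaxed molecules of the two sides at ωB97M-V/def2-TZVP//B3LYP-D3(BJ)/def2-SVP in the gas phase that comes to 12.2 kcal/mol.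

What is each shift of the barrier against the geometry's own level? In electronic energy in the gas phase, the change from B3LYP-D3(BJ)/def2-SVP to B3LYP/def2-SVP//B3LYP-D3(BJ)/def2-SVP raises the barrier, counted from the separated molecules, by 5.9 kcal/mol. For the next single point, in electronic energy in the gas phase, the change from B3LYP-D3(BJ)/def2-SVP to M06-2X/def2-TZVP//B3LYP-D3(BJ)/def2-SVP raises the barrier, counted from the separated molecules, by 8.6 kcal/mol. Finally, in electronic energy in the gas phase, the change from B3LYP-D3(BJ)/def2-SVP to ωB97M-V/def2-TZVP//B3LYP-D3(BJ)/def2-SVP raises the barrier, counted from the separated molecules, by 7.6 kcal/mol.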